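`C[C@H:1]1[CH:5]=[C:3](c2ncco2)[CH2:6][N:4]=[N:2]1`

Which bonds between C1, N2, N4 and C6 have to be made and broken in `C[C@H:1]1[CH:5]=[C:3](c2ncco2)[CH2:6][N:4]=[N:2]1>>C/[CH:1]=[CH:5]/[C:3](c1ncco1)=[CH2:6].[N:4]#[N:2]`? As drawn, from left to right, this step is a retro-Diels-Alder loss of dinitrogen from a 3,6-dihydropyridazine to a diene.

What does the reactant hold? It is a six-membered ring of four carbons and two nitrogens. Its atoms stand in the sequence C1, N2, N4, C6, C3, C5, and the drawing has two double bonds in the ring, N4-N2 and C5-C3.

Which bonds change? C1-N2 breaks and C6-N4 breaks, and no bond forms between atoms that were unbonded. C5-C3 drops to a single bond. C1-C5 rises to a double bond, C3-C6 rises to a double bond, and N4-N2 rises to a triple bond.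

What sits at the reacting atoms? C1 is a stereocentre with a methyl group and one hydrogen. C6 is a methylene carbon, and C5 carries one hydrogen. C3 carries the oxazole ring, joined through the carbon between that ring's nitrogen and oxygen. N2 and N4 carry no substituent.

What is drawn on the product side? Dinitrogen stands beside an open-chain diene with a methylene end at C6, and the drawing gives the double bond at C1 the trans arrangement.

Nothing was optimised in a solvent model: the gas-phase geometries are kept, and the energy in such a model is computed on them as they are; each barrier stands above the reactant at its lowest located minimum; all barriers rest on electronic energies from B3LYP-D3(BJ)/def2-SVP. This step has a barrier of 9.4 kcal/mol in the gas phase and one of 10.2 kcal/mol in a conductor-like polarizable continuum model of toluene; the shift with the change of medium is +0.8 kcal/mol. Taking the 345 counted steps of the class together, the shift of the barrier has +1.0 kcal/mol as its median and +0.5 kcal/mol to +1.2 kcal/mol as the span of eight in ten; this step is one of the counted; it lies within that span. When a further step of the class is taken up, add 1.0 kcal/mol to the value in the gas phase, and the result estimates that step's barrier in the conductor-like model of toluene, in most cases within 0.5 kcal/mol, the span's greatest distance from the median; the margin is as wide as the shift scatters in the class and says nothing of a model's accuracy. This step's barrier by the rule is 9.4 kcal/mol plus 1.0 kcal/mol, which is 10.4 kcal/mol; the calculation in the conductor-like model of toluene gives 10.2 kcal/mol, a distance of 0.2 kcal/mol, inside the margin; without the 1.0 kcal/mol of the rule the gap is 0.8 kcal/mol.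

How often such an estimate holds was counted on some computed cases of the class; for further cases it may hold less often.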